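`C[B:9](C)[O:3][C:2](C1CC1)=[CH2:4].[CH2:5]=[O:6]>>C[B:9](C)[O:6][CH2:5][CH2:4][C:2](C1CC1)=[O:3]`

`C[B:9](C)[O:3][C:2](C1CC1)=[CH2:4].C[CH:5]=[O:6]>>C[B:9](C)[O:6][C@H:5](C)[CH2:4][C:2](C1CC1)=[O:3]`

Taken from left to right as drawn, each of the two reactions is an aldol addition of a boron enolate to an aldehyde over a ring of six in which boron passes from the enolate's oxygen to the aldehyde's.

The single change between the two structures is one group on C5: where the hydrogen member has a hydrogen, the methyl member has a methyl group. The left-hand side of each reaction holds two molecules, the boron enolate and an aldehyde: formaldehyde in the hydrogen member, acetaldehyde in the methyl member. In the enolate, O3 joins C2 to B9, and C2 carries a double bond to C4. In the aldehyde, C5 carries a double bond to O6. The right-hand side holds one molecule. It has two bonds that the left-hand side has not: C4-C5, which links the two molecules, and B9-O6. The O3-B9 bond is gone. C4-C2 drops to a single bond, O6-C5 drops to a single bond, and C2-O3 rises to a double bond, so O3 is a ketone oxygen on the right-hand side, and boron sits on O6. The changed group stands directly on C5, an atom whose bonds change, on both sides: on the left-hand side on the aldehyde carbon, on the right-hand side on the carbon that bears O6 and is bonded to C4.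

The same structures, those optimised at B3LYP-D3(BJ)/def2-SVP, are used at both levels; the four reaction energies are electronic energies, computed for the gas phase; lower means further towards the negative; at 1.0 kcal/mol or less apart, two reaction energies are too close to call; both reaction energies are defined alike: the difference between the separate, relaxed molecules of the two sides, with the left-hand side subtracted.

At B3LYP-D3(BJ)/def2-SVP the reaction energy of the hydrogen member is -38.7 kcal/mol and that of the methyl member -33.1 kcal/mol, so that the hydrogen member lies 5.6 kcal/mol lower.

At ωB97M-V/def2-TZVP the hydrogen member shows a reaction energy of -37.1 kcal/mol, the methyl member one of -32.0 kcal/mol; the two differ by 5.1 kcal/mol, with the hydrogen member the lower.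

The difference, the methyl member's reaction energy less the hydrogen member's, is what a formal exchange would cost or give: the methyl member's reaction forwards together with the hydrogen member's backwards.

From B3LYP-D3(BJ)/def2-SVP to ωB97M-V/def2-TZVP, +1.6 kcal/mol is the shift of the hydrogen member's reaction energy and +1.1 kcal/mol that of the methyl member's; the difference between the two changes by 0.5 kcal/mol, from +5.6 kcal/mol to +5.1 kcal/mol.

The count for this class covers 43 pairs built from 38 reactions: the median sizes are 1.4 kcal/mol for the shift of a reaction energy and 0.3 kcal/mol for the change of a difference; in eight pairs out of ten the change stays at 0.8 kcal/mol or less; 29 pairs can be ranked at B3LYP-D3(BJ)/def2-SVP, and at ωB97M-V/def2-TZVP the ranking is unchanged in 27, reversed in none and lost, as too close, in 2; this pair was itself counted for the class.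

If a pair is a new one of this class, estimate the difference at ωB97M-V/def2-TZVP by the one at B3LYP-D3(BJ)/def2-SVP; eight times out of ten the two lie within 0.8 kcal/mol; of the 29 ranked pairs the ranking survives in 27; one reaction energy alone shifts by 1.4 kcal/mol in the median, at least double the 0.3 kcal/mol of a difference; what is measured is the change of level, not the error of either level.

For this pair the rule is off by 0.5 kcal/mol, a miss within the 0.8 kcal/mol that covers eight pairs in ten; the hydrogen member stays the lower member, at B3LYP-D3(BJ)/def2-SVP and at ωB97M-V/def2-TZVP.

How often such an estimate holds was counted on some computed cases of the class; for further cases it may hold less often.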